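Student: In `C/[C:4]([C:2](=[O:3])[O:1]N)=[CH:6]\N>>C[C:4](=[C:2]=[O:3])[C@@H:6](N)[O:1]N`, which bonds have to be made and broken, and what sits at the atoms that carry them?

Tutor: C6-O1 has to be made and C2-O1 has to be broken. In this step, as in every member of its class, a carbon-oxygen bond forms, a carbon-oxygen bond breaks, a carbon-carbon single bond becomes a double bond and a carbon-carbon double bond becomes a single bond; the members are steps that start from one molecule, all from two public data sets and recomputed here. Of a structure only the changing bonds, and which of them have an atom in common, decide on membership; 10 non-hydrogen atoms is the largest member's size. Start with the reactant, an open chain with two amino groups. C4 carries a methyl group, has a double bond to C6 and has a single bond to C2. C6 carries one hydrogen and the first amino group. C2 is the carbon of an ester-like group: it has a double bond to O3 and a single bond to O1, and O1 is bonded in turn to the nitrogen of the second amino group. Reactant and product are isomers, with no atom gained or lost. The new bond joins O1 to the far end of the chain, at C6. The carbon chain changes as well: C4-C6 drops to a single bond, and C2-C4 rises to a double bond. At the saddle point four of the five labelled atoms form a ring, and the other labelled atom lies outside it. The product is a ketene: C2 bears double bonds to C4 and O3 and has no further neighbour, and C4 bears the methyl group. C6 is now a stereocentre, bearing hydrogen, the first amino group, C4 and O1, and O1 links C6 to the second amino group.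

B3LYP-D3(BJ)/def2-SVP, gas phase, for energies, geometries and harmonic frequencies alike; in this class one molecule passes through the saddle point, and both barriers count from the minimum at the reactant end of the path. To the electronic barrier is added the change in zero-point energy, the energy that a molecule's vibrations keep even at absolute zero. This step's barrier is 53.6 kcal/mol in electronic energy and 52.4 kcal/mol with zero-point energy: a correction of -1.2 kcal/mol. Among 284 steps of this class the correction runs from -3.2 kcal/mol to -1.6 kcal/mol in four cases of five, with -2.5 kcal/mol as its median; the step told here lies over that range. With 2.5 kcal/mol taken off, the electronic barrier met the barrier with zero-point energy within 0.9 kcal/mol in at least four of five counted steps; the same serves for a further step of the class. For this step the median correction gives 51.1 kcal/mol, the computed barrier 52.4 kcal/mol: a gap of 1.3 kcal/mol, outside the margin.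

How often such an estimate holds was counted on some computed cases of the class; for further cases it may hold less often.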